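`c1(CN2CC3([CH2:7][C:10](=NO3)[N:1]3[CH2:9][CH2:3][C:4]([C:8](O)=O)([CH3:2])[CH2:5][CH2:6]3)C2)cc(OCC)c(-c2ccc(F)cc2)c(c1)OCC`

This molecule strings its rings along one chain: a benzene ring carries ethoxy groups and a fluorophenyl ring, and a methylene link joins it to the nitrogen of an azetidine. That azetidine shares its spiro carbon with an isoxazoline, and the isoxazoline carbon C10 is bonded to N1 of a piperidine, whose C4 holds the methyl carbon C2 and the carboxylic acid carbon C8. The structure is drawn here: `c1(CN2CC3([CH2:7][C:10](=NO3)[N:1]3[CH2:9][CH2:3][C:4]([C:8](O)=O)([CH3:2])[CH2:5][CH2:6]3)C2)cc(OCC)c(-c2ccc(F)cc2)c(c1)OCC`. The moving part is the piperidine itself, C6-C5-C4-C3-C9-N1, with every other ring attached beyond C10. The step is a piperidine ring passing out of its chair. The chair is the one in which C2 on C4 is equatorial and C8 on C4 is axial. The path starts from this chair, which need not be the lower one. OrbMol v2 (a neural network potential) produced both energies and geometries.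

The forecaster worked from the drawing and the motion alone. The forecaster read N1 as flattened, its lone pair delocalised into the carbon-nitrogen double bond at C10, and judged that this softened the torsions around N1 and placed the barrier somewhat below that of plain cyclohexane. The acid at C8 was pictured over the axial hydrogens on C6 and C9, paying some strain in the chair that departure from the chair would partly relieve. Against that, the forecaster weighed added eclipsing at C4 as the torsions about C4-C5 and C4-C3 approached zero, and let the two effects cancel for the barrier. For the end point, a plain twist-boat served as the reference, and the flattened N1 and the relieved acid were each taken to bring the product down from it. A weak attraction of the acid leaning across the ring toward N1 was allowed for, though the delocalised lone pair seemed a poor acceptor. The distant aryl and spiro parts were set aside as spectators.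

The potential imitates ωB97M-V/def2-TZVPD. The two minima are a chair and a twist-boat. Gas-phase electronic energy is meant, counted from the starting form. Leaving the chair, the ring makes a climb of 6.3 kcal/mol to the saddle point. The barrier is that of a single starting conformer. The guess of 9.5 kcal/mol for the barrier was 3.2 kcal/mol too high. The second minimum sits 2.5 kcal/mol above the first. The guess for end minus start, 4.5 kcal/mol, turned out 2.0 kcal/mol too high. The twist-boat holds the ring behind a return barrier of 3.8 kcal/mol. The geometry along the path can be read at N1, where the isoxazoline is attached, and over the piperidine as a whole. The total of the bond angles around N1 reads 360° in the transition state, against about 345° in the chair and about 355° in the twist-boat. At the saddle point the tilt about C10-N1, counted from flat, comes to about 0°. The ring's puckering amplitude is 0.55 Å in the chair, 0.57 Å in the transition state and 0.76 Å in the twist-boat. These readings describe the path as far as the twist-boat. This is the first leg of a ring inversion; the way on to the other chair was not computed.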